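`C[N-:1][N+:3]#[C:9]C1CCCC1.CS(=O)(=O)[C:7]#[N:5]`

I start with what stays put in both reactions. One partner is `CS(=O)(=O)[C:7]#[N:5]` each time, with C7 and N5 joined by a triple bond. The other partner keeps its chain of atoms each time: a methyl group on N1, then N3, then C9, with a triple bond between N3 and C9. I write out the cyclopentyl reaction: `C[N-:1][N+:3]#[C:9]C1CCCC1.CS(=O)(=O)[C:7]#[N:5]>>CS(=O)(=O)[c:7]1[n:1](C)[n:3][c:9](C2CCCC2)[n:5]1`. Now the cyano reaction: `C[N-:1][N+:3]#[C:9]C#N.CS(=O)(=O)[C:7]#[N:5]>>CS(=O)(=O)[c:7]1[n:1](C)[n:3][c:9](C#N)[n:5]1`. Two bonds form in each, C9-N5 and N1-C7. They close a ring of five atoms in the product.

What changes is one group. In one member it is the cyclopentyl group, in the other the cyano group. It sits directly on C9, an atom that gains a bond. The change is on a reacting atom, then, and I note that before going on.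

I have four open questions. What does this swap do to the barrier? How far has the new bond at C9 come, and how far the one at N1? How evenly do the two bonds change? Where does each step end?

I begin with the barrier. Here the level is ωB97M-V/def2-TZVP//B3LYP-D3(BJ)/def2-SVP in the gas phase, energies are told in electronic energy and a barrier is measured from the complex of the two partners, save where something else is named. In the calculation, going from the cyano member to the cyclopentyl member lowers the barrier in electronic energy above the complex of the two partners at ωB97M-V/def2-TZVP//B3LYP-D3(BJ)/def2-SVP in the gas phase by 3.5 kcal/mol, from 7.3 kcal/mol to 3.8 kcal/mol.

Next I go to the two transition states. Bond orders are Wiberg bond orders in the IAO basis, at B3LYP-D3(BJ)/def2-SVP. The group sits on C9, and I look at C9-N5. Then I look at N1-C7. Side by side, the two members are about the same in the mean share of their change in bond order that the two forming bonds have made, the share of its change in bond order that C9-N5 has made and the share of its change in bond order that N1-C7 has made, all at the transition state. That settles the bond-by-bond question, and I move on.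

Where does each transition state lie on the path? The transition state is early in both members. I stay with the cyano member for a moment and compare its two new bonds. Here, at the transition state of the cyano member, N1-C7 and C9-N5 are about equally far along.

Now I ask how evenly the bonds change in the two members. For this, the synchronicity at the transition state of the cyclopentyl member, 0.64, is smaller than that at the transition state of the cyano member, 0.85.

I turn to the end of the path, the finished ring in each member. Here the reaction energy in electronic energy between the minima at the two ends of the path at ωB97M-V/def2-TZVP//B3LYP-D3(BJ)/def2-SVP in the gas phase for the cyano member, -90.9 kcal/mol, and that for the cyclopentyl member, -90.2 kcal/mol, are about the same.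

One check remains: the barriers from the calculation that supplied the geometries. The cyano member has a barrier for the cyano member of 5.6 kcal/mol in electronic energy above the complex of the two partners at B3LYP-D3(BJ)/def2-SVP in the gas phase. Beside it I set a barrier for the cyclopentyl member of 2.5 kcal/mol in electronic energy above the complex of the two partners at B3LYP-D3(BJ)/def2-SVP in the gas phase.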